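On seeing the structures, the forecaster thought of a cumulated carbon chain that would want to lie straight. Look at what it had in front of it. The reactant is `C[C:8]1=[C:9]=[C:5]=[N:1][N:4]1C`, a ring of five atoms as drawn, with a methyl group on C8 and another on N4. The product is the open chain `C[C:8]#[C:9][C-:5]=[N+:1]=[N:4]C`. Which bond has to go? Only one, N4-C8, which breaks. In the drawing C8-C9 rises to a triple bond, C5-C9 drops to a single bond, N4-N1 rises to a double bond, and the formal charges appear on C5 and N1.

Now follow the reasoning. The forecaster argued that a small ring would bend the cumulated carbons at C9 and leave the reactant poorly off in energy. It reasoned that the open chain should be a relaxed arrangement, so that opening the ring would release a good deal of energy. The forecaster pictured the electron shift as a slide of pi density along a chain already conjugated, with no new bond to make. From this it expected a small barrier. The forecaster judged that the two methyl groups would change nothing of note. It reasoned further that a step releasing so much energy should have a saddle point looking like the reactant. The breaking bond was therefore expected to be stretched only somewhat beyond a normal single bond, and the transition state was expected to be early.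

That is the forecast. You can now go through the calculation item by item, starting with geometry. How long is the breaking bond? The optimised structures have N4-C8 at 1.40 Å at the reactant end of the path and N4-C8 at 2.03 Å at the transition state. On that distance, the forecast of 1.95 Å for N4-C8 is 0.08 Å shorter than the calculated value and counts as a hit. At the saddle point the reacting atoms form a ring of five atoms, and the vibrational analysis shows a single imaginary frequency of 436i cm-1. As for the course of the path, the path has a single stage.

How high is the climb? One convention before the energies: what follows is electronic energy at ωB97M-V/def2-TZVP on geometries from B3LYP-D3(BJ)/def2-SVP in the gas phase wherever nothing else is named, with each barrier counted from the minimum at the reactant end of the path. The ring opening carries a -24.6 kcal/mol reaction energy in electronic energy between the minima at the two ends of the path at ωB97M-V/def2-TZVP//B3LYP-D3(BJ)/def2-SVP in the gas phase. To reach the saddle point the molecule has to pass a 34.7 kcal/mol barrier in electronic energy above the minimum at the reactant end of the path at ωB97M-V/def2-TZVP//B3LYP-D3(BJ)/def2-SVP in the gas phase. The blind forecast of 8.0 kcal/mol for the barrier in electronic energy above the minimum at the reactant end of the path at ωB97M-V/def2-TZVP//B3LYP-D3(BJ)/def2-SVP in the gas phase lies 26.7 kcal/mol under the calculated value.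

What do the electrons say at the saddle point? A word on the quantities: the charges are IAO charges and the bond orders are of Wiberg's kind, in the IAO basis, at B3LYP-D3(BJ)/def2-SVP. The breaking bond shows a bond order of 0.48 for N4-C8 at the transition state. Around the rest of the ring you find a bond order of 2.03 for C8-C9, a bond order of 1.64 for C5-C9 and a bond order of 1.59 for N1-C5. The nitrogen-nitrogen link has a bond order of 1.45 for N4-N1. The nitrogen that is let go carries 0.02 e on N4 at the reactant end of the path and -0.14 e on N4 at the transition state. Its carbon partner carries 0.10 e on C8 at the reactant end of the path and 0.08 e on C8 at the transition state. How far along is the breaking bond? In the calculation, N4-C8 stands at 70% of its change in bond order. Where the saddle point lies on the path is the remaining question, and here the blind forecast that the transition state would be early does not hold: this is a late transition state.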